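`O=S(=O)(c1ccccc1)[C:1]([CH:7]=[CH2:8])=[CH2:4].N#C[C:6]#[CH:9]>>N#C[C:6]1=[CH:9][CH2:4][C:1](S(=O)(=O)c2ccccc2)=[CH:7][CH2:8]1`

`C[C:1]([CH:7]=[CH2:8])=[CH2:4].N#C[C:6]#[CH:9]>>C[C:1]1=[CH:7][CH2:8][C:6](C#N)=[CH:9][CH2:4]1`

The two reactions drawn here belong to one class: read from left to right, each is a Diels-Alder reaction with an alkyne as the dienophile.

Same in both: the dienophile is cyanoacetylene, with C6 and C9 joined by a triple bond, C6 carrying the cyano group and C9 a hydrogen. The diene skeleton is shared too, a four-carbon chain running C4, C1, C7, C8, with double bonds C1-C4 and C8-C7 and the single bond C7-C1 between them. C4 and C8 are its methylene ends.

Two bonds form, C8-C6 and C4-C9, and no bond breaks. C1-C4 drops to a single bond, and so does C8-C7. C7-C1 rises to a double bond. C6-C9 drops to a double bond.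

The one change is the group on C1. In the phenylsulfonyl member, C1 is bonded to the sulfur of a sulfonyl group, and that sulfur also bears two oxygens and a phenyl ring. In the methyl member, C1 carries a methyl group, so the diene there is isoprene. C1 is an inner carbon of the diene and forms no new bond to the alkyne. It sits directly next to C4, which gains the new bond to C9.

Each product is a cyclohexadiene: a six-membered ring of C1, C7, C8, C6, C9 and C4, with methylene carbons at C4 and C8 between its two double bonds. The cyano group remains on C6, and the varied group remains on C1, across the ring from C6.

Each structure is optimised at B3LYP-D3(BJ)/def2-SVP, and the harmonic frequencies are computed on it at the same level; the level and the medium stay the same throughout: B3LYP-D3(BJ)/def2-SVP, in the gas phase; both members' barriers are counted from the separated molecules; no lower barrier is named where the two lie within 1.0 kcal/mol; a free energy here means 298.15 K and an ideal gas at 1 atm for every molecule; from two separated molecules a barrier in free energy also counts the free motion that is lost when the two move as one at the saddle point, which the electronic energy leaves out.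

In electronic energy, the phenylsulfonyl member has a barrier of 10.3 kcal/mol and the methyl member one of 13.3 kcal/mol: the two lie 3.0 kcal/mol apart, and the phenylsulfonyl member has the lower barrier.

The barriers in free energy are 22.4 kcal/mol for the phenylsulfonyl member and 24.6 kcal/mol for the methyl member; between the two lies a gap of 2.2 kcal/mol, the phenylsulfonyl member being the lower.

Going from electronic energy to free energy, the barrier of the phenylsulfonyl member moves by +12.1 kcal/mol, that of the methyl member by +11.3 kcal/mol; the gap, the methyl member's barrier less the phenylsulfonyl member's, goes from +3.0 kcal/mol to +2.2 kcal/mol: a move of 0.8 kcal/mol.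

For the 215 pairs counted in this class, which 239 reactions make up, a barrier's move has a median size of 12.5 kcal/mol, a gap's move one of 0.4 kcal/mol, and eight of ten gaps move by no more than 0.7 kcal/mol; the order that is called in electronic energy, in 138 pairs, stands in free energy in 126, is turned round in none and is too close to call in 12; this pair is among those counted.

When a further pair of the class is taken up, the gap in electronic energy carries over to free energy as it is, within 0.7 kcal/mol in eight cases of ten; the barriers themselves move at least twice as far: 12.5 kcal/mol in the median against 0.4 kcal/mol; the 0.7 kcal/mol comes from the spread of the gaps' moves and says nothing of the error of the harmonic treatment.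

This pair's own move of the gap, 0.8 kcal/mol, lies beyond the 0.7 kcal/mol that covers eight cases of ten; the order of the two holds, with the phenylsulfonyl member the lower in electronic energy as in free energy.

How often such an estimate holds was counted on some computed cases of the class; for further cases it may hold less often.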